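In the reaction as drawn, `[C@@H]1([OH:1])C=C(CC[C@@H]1[C@H](CC[C@@H]1[C@H]([C@@]2(O[C@@]1(C)CC2)C)C)C)C.c1c[n+:9](ccc1N(C)C)[C:2](=O)C.O=[C:3](C(C)C)[O-:7]>>C1C[C@@]2(O[C@@]1(C)[C@@H]([C@H]2CC[C@@H]([C@H]1CCC(=C[C@H]1[O:1][C:2](=O)C)C)C)C)C.C(C)(C)[C:3]([OH:7])=O.c1c(cc[n:9]c1)N(C)C`, C2 is the carbonyl carbon of the acetyl dimethylaminopyridinium: it bears a methyl group and a carbonyl oxygen and is bonded to N9, the ring nitrogen with the formal positive charge. A dimethylamino group stands at the para position of that ring. O1 is the hydroxyl oxygen of the substrate and carries H1; its carbon belongs to a ring and has as neighbours a carbon of the ring's double bond and the ring carbon that carries the side chain. O7 is the carboxylate oxygen of the isobutyrate, with the formal negative charge, and C3 bears an isopropyl group. The drawing shows an acyl transfer from an acyl pyridinium ion to an alcohol, with a carboxylate taking the proton. Between the drawn sides, O1-C2 and H1-O7 form, while C2-N9 and O1-H1 break. C2 exchanges N9 for O1, and H1 exchanges O1 for O7, in the same step.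

What is open is the geometry of the saddle point: how long is each of these bonds there, and does H1 lie nearer to O1 or to O7? Of the bonds that break, the calculation shows C2-N9 at 1.47 Å in the path's first minimum and O1-H1 measuring 0.99 Å at the path's reactant end. The new bonds stand as O1-C2 measuring 1.36 Å at the end of the path and H1-O7 measuring 0.98 Å in the path's last minimum. Between these values the calculation places O1-C2 at 1.86 Å and H1-O7 at 1.14 Å and C2-N9 at 1.55 Å and O1-H1 at 1.30 Å at the saddle point.

Here, the Wiberg bond orders stem from GFN2-xTB. Which bonds at C2 and at H1 carry the greater order? Around C2 the calculation shows O1-C2 with a bond order of 0.41 in the transition state and C2-N9 with a bond order of 0.79. Around H1 it finds H1-O7 with a bond order of 0.52 and O1-H1 with a bond order of 0.31. Within the carboxylate, the structure has C3-O7 with a bond order of 1.29.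

How high is the barrier, and where does the step finish? On the energies, the scale is gas-phase electronic energy, from the starting minimum; in that minimum the molecules form one complex. The origin of the structures and energies is a neural network potential, OrbMol v2. The potential imitates ωB97M-V/def2-TZVPD. The electronic energies were corrected by a small network taught on like steps at the potential's target DFT level. The computation finds a 12.7 kcal/mol barrier. For the balance of the step, the computed result is a -9.9 kcal/mol reaction energy, from start to end of the path, where the products lie together as one complex. Only one starting conformer and arrangement of the partners was followed. Electronic energies contain no zero-point energy, while a hydrogen moves in this step. At the end of this path the pyridine has left the carbon; a shallow tetrahedral adduct on the way is not ruled out at the reference level.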